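At the reactant end of the path stands `C=[C:6]1C[C@@H:1]1/[N:2]=[NH+:9]\[CH-:8]C`, with every bond still as drawn. A three-membered carbon ring carries an exocyclic methylene group on C6. The neighbouring ring carbon C1 bears the nitrogen N2. N2 is doubly bonded to the protonated, formally positive N9, and N9 is attached to the formally negative carbon C8, which carries a methyl group. The product `C=[C:6]1C[CH:1]=[N:2][NH:9][CH:8]1C` is a six-membered ring in which C6, C1, N2, N9 and C8 are all ring members, and the exocyclic methylene group is still on C6.

A comparison of the two drawings fixes what has to happen. C8-C6 forms, which joins the carbanionic end of the chain to the ring carbon that bears the methylene group. C6-C1 breaks, which opens the three-membered ring. C1-N2 rises to a double bond, N2-N9 drops to a single bond, and the formal charges on N9 and C8 are gone in the product. The drawings leave several matters open. Where along the path does the transition state lie? How far have C8-C6 and C6-C1 each come at that point? How high is the barrier? Does the path pass through any resting point between its two ends?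

Two conventions are needed to follow the answers. For the energies, barriers are counted from the minimum at the reactant end of the path; unless something else is named they are given in electronic energy, in the gas phase, at B3LYP-D3(BJ)/def2-SVP. For the bonds, bond orders are Wiberg bond orders in the IAO basis.

On the last of the questions, the calculation finds that the path runs in one stage. The place of the saddle point is the next matter, and here the transition state comes at 25% of the stretch of the path in which the bonds change. What there is to look at in the molecule at that point is the distance between C8 and C6 and the state of the ring bond C6-C1: at 25% of the stretch of the path in which the bonds change the electronic energy at B3LYP-D3(BJ)/def2-SVP in the gas phase is 18.8 kcal/mol above the minimum at the reactant end of the path, with C8-C6 at 2.25 Å (bond order 0.32), C6-C1 at 1.55 Å (0.85). On the relative progress of the two bonds, at the transition state, C6-C1 is less advanced than C8-C6. As to its position, judged by how far the bond changes have come, the transition state is early.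

The height of the barrier can now be stated for this geometry. The path itself has a barrier in electronic energy above the minimum at the reactant end of the path at B3LYP-D3(BJ)/def2-SVP in the gas phase that comes to 18.8 kcal/mol. A single-point evaluation on the same geometries yields a barrier in electronic energy above the minimum at the reactant end of the path at ωB97M-V/def2-TZVP//B3LYP-D3(BJ)/def2-SVP in the gas phase that comes to 20.0 kcal/mol.

Beyond the saddle point the same two distances remain the things to watch. Each bond has a computed midpoint of its own change. For the new bond, C8-C6 is half changed at 38% of the stretch of the path in which the bonds change. For the ring bond, C6-C1 is half changed at 60% of that stretch. These two values are all that is shown about the course of the two bonds along the path.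

What remains is the product end, where the question is whether the six-membered ring is closed, whether anything is left of the former ring bond, and where the energy stands: at 100% of the stretch of the path in which the bonds change the electronic energy at B3LYP-D3(BJ)/def2-SVP in the gas phase is 43.4 kcal/mol below the minimum at the reactant end of the path, with C8-C6 at 1.58 Å (bond order 0.97), C6-C1 at 2.11 Å (0.08).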